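The bonds to be broken and made carry their atom labels in the reaction as drawn: `COC(=O)[C:9]1=[C:2](C(OC)OC)[C@@H:5]2O[C@H:7]1[CH:6]=[CH:1]2>>COC(=O)[c:9]1[c:2](C(OC)OC)[cH:5]o[cH:7]1.[CH:1]#[CH:6]`. The step drawn here, read from left to right, is a retro-Diels-Alder loss of an alkyne from a 7-oxanorbornadiene to a furan.

Two bonds break: C5-C1 and C7-C6. The reactant is a bridged bicycle, a six-membered carbon ring spanned by one oxygen atom. Its carbon ring runs through C9, C2, C5, C1, C6 and C7, and the oxygen links C5 to C7. C5 and C7 each carry one hydrogen. C1 and C6 also carry one hydrogen each and share a double bond. C9 and C2 share the other double bond of the reactant. C9 bears the methyl ester group, and C2 bears a dimethyl acetal group, a carbon with one hydrogen and two methoxy groups.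

The product side has two separate molecules. One is the furan `COC(=O)[c:9]1[cH:7]o[cH:5][c:2]1C(OC)OC`, a five-membered ring of one oxygen and four carbons. C5 and C7 flank its ring oxygen, and C2 and C9 complete the ring. The other molecule is acetylene, `[CH:1]#[CH:6]`, made from C1 and C6. C6-C1 rises to a triple bond. Nothing joins two atoms that were apart in the reactant: each new bond order lies between atoms already bonded. With the furan written in alternating bonds, C5-C2 rises to a double bond, C9-C7 rises to a double bond, and C2-C9 drops to a single bond.

The energies are electronic, in the gas phase; reaction energies are differences between the separate, relaxed molecules of the two sides; one set of geometries, optimised at B3LYP-D3(BJ)/def2-SVP, serves both levels. This step's reaction energy reads 16.9 kcal/mol at B3LYP-D3(BJ)/def2-SVP and 12.4 kcal/mol at B3LYP-D3(BJ)/def2-TZVP: a shift of -4.5 kcal/mol. Over 242 counted steps of this class, the shift has a median of -4.5 kcal/mol, eight of ten from -6.1 kcal/mol to -3.8 kcal/mol; this step is among those counted and lies inside that span. With a further step of this class in hand, take 4.5 kcal/mol off the value at B3LYP-D3(BJ)/def2-SVP, and the result estimates its reaction energy at B3LYP-D3(BJ)/def2-TZVP; the margin is 1.6 kcal/mol, that span's farthest reach from its median; the margin tells how well the one level can stand in for the other in this class, not how accurate either is. On this step 16.9 kcal/mol less 4.5 kcal/mol gives 12.4 kcal/mol, which is the value computed at B3LYP-D3(BJ)/def2-TZVP to the tenth.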